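The 3-nitrophenyl member: `[Cl:3][C:4][Cl:2].O=[N+]([O-])c1cccc([C:8]#[C:1]c2ccccc2)c1>>O=[N+]([O-])c1cccc([C:8]2=[C:1](c3ccccc3)[C:4]2([Cl:3])[Cl:2])c1`. The pentafluorophenyl member: `[Cl:3][C:4][Cl:2].Fc1c(F)c(F)c([C:8]#[C:1]c2ccccc2)c(F)c1F>>Fc1c(F)c(F)c([C:8]2=[C:1](c3ccccc3)[C:4]2([Cl:3])[Cl:2])c(F)c1F`.

The two reactions shown share their class: either one, taken from left to right as drawn, is an addition of a singlet carbene to an alkyne (a cyclopropene forms).

Common to the 3-nitrophenyl member and the pentafluorophenyl member is the carbene partner `[Cl:3][C:4][Cl:2]`, in which C4 carries the two chlorine atoms Cl3 and Cl2, and common too is the unsubstituted phenyl ring on C1. On the left-hand side of each reaction this carbene stands beside a separate alkyne, whose triple bond joins C1 to C8. The right-hand side of each reaction is a single molecule, a cyclopropene with one three-membered ring. In that ring C4 is bonded to both alkyne carbons: C4-C8 and C4-C1 are new bonds, absent from the left-hand side. What is gone is the third bond between the alkyne carbons: C8-C1 is drawn triple on the left-hand side and double on the right-hand side.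

The one group that differs is the aryl ring on C8: a 3-nitrophenyl group in the 3-nitrophenyl member, a pentafluorophenyl group in the pentafluorophenyl member. On both sides of each reaction this group stands directly on C8, an atom whose bonds change. Within the 3-nitrophenyl group, the nitro group occupies the meta position relative to the ring carbon bonded to C8. Within the pentafluorophenyl group, the five fluorine atoms occupy all the remaining ring positions, two of them ortho to that ring carbon.

Gas phase and electronic energy are common to the four reaction energies; a reaction energy is, for both members, the difference between the separate, relaxed molecules of the two sides, left-hand side subtracted from right-hand side; lower means more negative or less positive, and a lower member is named only where the two differ by more than 1.0 kcal/mol; at neither level is a structure relaxed again: reactants and products stand as optimised at B3LYP-D3(BJ)/def2-SVP.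

At B3LYP-D3(BJ)/def2-SVP, -75.7 kcal/mol is computed as the reaction energy of the 3-nitrophenyl member, -75.8 kcal/mol as that of the pentafluorophenyl member; the two differ by 0.1 kcal/mol: too close to call.

At B3LYP-D3(BJ)/def2-TZVP the 3-nitrophenyl member shows a reaction energy of -68.1 kcal/mol, the pentafluorophenyl member one of -66.9 kcal/mol; the two differ by 1.2 kcal/mol, with the 3-nitrophenyl member the lower.

The difference, the pentafluorophenyl member's reaction energy less the 3-nitrophenyl member's, is itself a reaction energy: that of a formal exchange, the pentafluorophenyl member's reaction run forwards and the 3-nitrophenyl member's run backwards.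

On going from B3LYP-D3(BJ)/def2-SVP to B3LYP-D3(BJ)/def2-TZVP the reaction energy of the 3-nitrophenyl member shifts by +7.6 kcal/mol, the one of the pentafluorophenyl member by +8.9 kcal/mol: the difference goes from -0.1 kcal/mol to +1.2 kcal/mol, a change of 1.3 kcal/mol.

Within the class (177 counted pairs from 135 reactions), 0.4 kcal/mol is the median size of a difference's change, 8.3 kcal/mol that of a reaction energy's shift; in eight pairs out of ten the change is 1.0 kcal/mol or less; of 79 pairs with a lower member at B3LYP-D3(BJ)/def2-SVP, that member is still the lower at B3LYP-D3(BJ)/def2-TZVP in 55, the other one in none, and the call is too close in 24; this pair was itself counted.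

Looking ahead to the next pair of this class, take the difference as it stands at B3LYP-D3(BJ)/def2-SVP and use that value at B3LYP-D3(BJ)/def2-TZVP: eight pairs out of ten stay within 1.0 kcal/mol; in 55 of the 79 ranked pairs the lower member stays the same; for a single reaction energy the median shift is 8.3 kcal/mol, two times the difference's 0.4 kcal/mol or more; the accuracy of either level is not what these counts test.

Carried over unchanged, this pair's difference would be off by 1.3 kcal/mol, outside the 1.0 kcal/mol allowed; at B3LYP-D3(BJ)/def2-SVP no lower member can be named, while at B3LYP-D3(BJ)/def2-TZVP the 3-nitrophenyl member lies lower.

How often such an estimate holds was counted on some computed cases of the class; for further cases it may hold less often.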